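For the step `CC[C@@:6]1(c2ccncc2)[CH2:3][C:2](=O)[O:5]1>>CC[C:6](c1ccncc1)=[CH2:3].O=[C:2]=[O:5]`, how high is the barrier and what does the transition state look like?

The forecaster reasoned that the four-membered lactone ring would open in one concerted fragmentation. As drawn, from left to right, this step is a loss of carbon dioxide from a beta-lactone ([2+2] cycloreversion to an alkene). C6 carries an ethyl group and a pyridyl ring, while C3 is a methylene between C6 and the carbonyl carbon C2. Read off the drawing, C3-C2 and C6-O5 break, C3-C6 rises to a double bond, and O5-C2 rises to a double bond in carbon dioxide.

The forecaster argued that stretching C6-O5 would place positive character on C6, where the aryl ring and the alkyl group could stabilise it. The leaving oxygen was expected to keep its negative share in a carboxylate-like fragment. The forecaster judged that the pyridyl ring would temper this stabilisation without removing it. C3-C2 should lack such help, and it should stay the shorter of the two ring bonds at the transition state. C6-O5 was expected to be clearly broken at that point, and C3-C2 should be stretched by a smaller amount. The forecaster reasoned that making carbon dioxide would lower the cost of the step. Two sigma bonds breaking in one step with little ionic assistance should still make it expensive. The forecaster concluded that the transition state would be central, with both bonds well stretched and neither fragment relaxed.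

Now the geometry. The optimised structures have a C3-C2 distance of 1.53 Å at the reactant end of the path and a C3-C2 distance of 1.74 Å at the transition state. The forecast of 1.88 Å for C3-C2 was 0.14 Å too long, which counts as a hit. The carbon-oxygen bond of the ring comes with a C6-O5 distance of 1.48 Å at the reactant end of the path and a C6-O5 distance of 2.21 Å at the transition state. The forecast of 2.10 Å for C6-O5 was 0.11 Å too short, which counts as a hit.

How far have the bonds come at the saddle point? The charges are IAO charges and the bond orders are of Wiberg's kind, in the IAO basis, at B3LYP-D3(BJ)/def2-SVP. The two breaking bonds stand at a C3-C2 bond order of 0.61 at the transition state and a C6-O5 bond order of 0.16. The two bonds headed for double-bond character show a C3-C6 bond order of 1.22 and an O5-C2 bond order of 1.48. Expressed as progress, C3-C2 has made 36% of its change in bond order, and C6-O5 has made 81% of its change in bond order. The two breaking bonds have made 59% of their change in bond order on average. The blind forecast that the transition state would be central holds: the saddle point is central. On the course of the reaction, the path has a single stage, and along the path C6-O5 changes before C3-C2.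

That leaves the energy of the step. The level is ωB97M-V/def2-TZVP//B3LYP-D3(BJ)/def2-SVP in the gas phase and the energies are given in free energy (low modes after Grimme, 1 atm), unless something else is named; a barrier is counted from the reactant at its lowest located minimum. The overall balance is a reaction energy of -20.2 kcal/mol in free energy (low modes after Grimme, 1 atm) between the separate, relaxed molecules of the two sides at ωB97M-V/def2-TZVP//B3LYP-D3(BJ)/def2-SVP in the gas phase. For the climb to the saddle point, the calculation gives a barrier of 37.3 kcal/mol in free energy (low modes after Grimme, 1 atm) above the reactant at its lowest located minimum at ωB97M-V/def2-TZVP//B3LYP-D3(BJ)/def2-SVP in the gas phase. The blind forecast of 36.0 kcal/mol for the barrier in free energy (low modes after Grimme, 1 atm) above the reactant at its lowest located minimum at ωB97M-V/def2-TZVP//B3LYP-D3(BJ)/def2-SVP in the gas phase was 1.3 kcal/mol too low, which counts as a hit.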